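`C#C[C@H:2](CO)[C:3]#[N:5]`

Two bonds are at stake: C2-C3 breaks and C2-N5 forms. That is the whole step. The starting nitrile `C#C[C@@H:2]([C:3]#[N:5])CO` carries its cyano group on C2 through the carbon C3, and the same carbon C2 also bears an ethynyl group and a hydroxymethyl group. In the product `[C-:3]#[N+:5][C@H:2](C#C)CO` the two-atom unit is attached to C2 through N5, with a formal positive charge on N5 and a formal negative charge on C3. The triple bond between C3 and N5 is drawn the same on both sides, and the ethynyl and hydroxymethyl groups are untouched. With labels the step reads `C#C[C@H:2](CO)[C:3]#[N:5]>>C#C[C@H:2](CO)[N+:5]#[C-:3]`.

As a bench chemist I want two answers from such a calculation. How high is the climb to the saddle point, and what does the isonitrile cost against the nitrile? And a third question comes on top: how does the answer depend on the level at which the energy is evaluated? The saddle point and the minima on both sides of it were optimised once, and every further level is a single energy evaluation on those structures.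

A word on conventions: the level is B3LYP-D3(BJ)/def2-SVP in the gas phase and the energies are given in electronic energy, unless something else is named; a barrier is counted from the minimum at the reactant end of the path. For the climb, the geometry's own level returns a 61.9 kcal/mol barrier in electronic energy above the minimum at the reactant end of the path at B3LYP-D3(BJ)/def2-SVP in the gas phase. Between the two ends of the path it finds a 19.8 kcal/mol reaction energy in electronic energy between the minima at the two ends of the path at B3LYP-D3(BJ)/def2-SVP in the gas phase.

What does the dispersion term contribute? With that term taken out, the computed value is a 62.2 kcal/mol barrier in electronic energy above the minimum at the reactant end of the path at B3LYP/def2-SVP//B3LYP-D3(BJ)/def2-SVP in the gas phase. Here at B3LYP-D3(BJ)/def2-SVP, in electronic energy, the D3(BJ) dispersion term moves the barrier, counted from the minimum at the reactant end of the path, by 0.3 kcal/mol, which counts as about the same. The two ends are then separated by a 20.1 kcal/mol reaction energy in electronic energy between the minima at the two ends of the path at B3LYP/def2-SVP//B3LYP-D3(BJ)/def2-SVP in the gas phase.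

Next come the two levels with the triple-zeta basis set. One of them yields a 58.1 kcal/mol barrier in electronic energy above the minimum at the reactant end of the path at M06-2X/def2-TZVP//B3LYP-D3(BJ)/def2-SVP in the gas phase. As for the shift, going from B3LYP-D3(BJ)/def2-SVP to M06-2X/def2-TZVP//B3LYP-D3(BJ)/def2-SVP, in electronic energy in the gas phase, lowers the barrier, counted from the minimum at the reactant end of the path, by 3.7 kcal/mol. For nitrile against isonitrile this level has a 19.8 kcal/mol reaction energy in electronic energy between the minima at the two ends of the path at M06-2X/def2-TZVP//B3LYP-D3(BJ)/def2-SVP in the gas phase.

The remaining level assigns the step a 57.1 kcal/mol barrier in electronic energy above the minimum at the reactant end of the path at ωB97M-V/def2-TZVP//B3LYP-D3(BJ)/def2-SVP in the gas phase. Its result for the two ends is a 20.0 kcal/mol reaction energy in electronic energy between the minima at the two ends of the path at ωB97M-V/def2-TZVP//B3LYP-D3(BJ)/def2-SVP in the gas phase. Against the geometry's own level, going from B3LYP-D3(BJ)/def2-SVP to ωB97M-V/def2-TZVP//B3LYP-D3(BJ)/def2-SVP, in electronic energy in the gas phase, lowers the barrier, counted from the minimum at the reactant end of the path, by 4.8 kcal/mol.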